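The case is drawn as `c1ccc(-c2ccc(cc2)OC[C@@H](CSc2ccc(cc2)O)[OH:4])cc1.C1CCN(c2cc[n+:5]([C:8](=O)C(C)C)cc2)C1.CC(=O)[O-:6]>>c1(O)ccc(SC[C@@H]([O:4][C:8](C(C)C)=O)COc2ccc(cc2)-c2ccccc2)cc1.[OH:6]C(=O)C.c1c[n:5]ccc1N1CCCC1`. What happens here is an acyl transfer from an acyl pyridinium ion to an alcohol, with a carboxylate taking the proton. In the substrate a secondary hydroxyl group, O4-H4, stands on a carbon that carries a thioether arm to a hydroxyphenyl ring and an aryloxymethyl arm with a biphenyl unit. In the isobutyryl pyrrolidinopyridinium the carbonyl carbon C8 is bonded to the ring nitrogen N5, which bears the positive charge as drawn. The acetate carries its negative charge on O6. Between the two sides of the arrow O4-C8 forms and C8-N5 breaks, while O4-H4 breaks and H4-O6 forms. The products are the isobutyrate ester of the substrate, acetic acid and the neutral pyrrolidinopyridine.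

The forecaster had the drawings, the changing bonds, the method and the questions, and no number. It pictured the reactants in the gas phase as a tight ion pair. The forecaster reasoned that acetate would be bound electrostatically to the cation and that this would stabilise the reactants. It assumed that the charges would stay largely paired because acetate should take up the proton as the positive acyl unit is neutralised. It thought the alcohol well placed, so little reorganisation should be needed. The forecaster judged that the branched isobutyryl group would shield C8. It reasoned that the thioether and aryloxymethyl arms would add to the cost of reaching a nearly tetrahedral carbon. Acetate should be a strong base in the gas phase, and the forecaster argued that this would offset part of that cost. From these terms the forecaster inferred a figure for the barrier.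

For the transition state the forecaster expected O4-C8 to be well formed but long. It reasoned that a strongly electrophilic acylpyridinium would need the nucleophile fairly close only once charge had built on oxygen. The proton should be in flight, with O4-H4 stretched beyond a normal hydroxyl length. The forecaster argued that acetate would be the stronger base once attack had begun, and that the proton would lie slightly on the alcohol side of the midpoint.

The source of energies and structures is the neural network potential OrbMol v2. The potential mimics ωB97M-V with def2-TZVPD. Electronic energies were corrected by a small network taught on related steps at the potential's target DFT level. Counting starts at the minimum at the start of the path, in gas-phase electronic energy; in that minimum the molecules form one complex. For this step the calculation arrives at an activation barrier of 11.6 kcal/mol; the blind guess of 12.0 kcal/mol for the barrier lay 0.4 kcal/mol too high. The energy of the whole step appears as an energy change of -16.9 kcal/mol between the minima at either end, with the products still together as one complex. The start is one located arrangement of the partners, in one conformer, which need not be the lowest.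

Now the geometry. Wiberg bond orders come from GFN2-xTB. The optimised reactant has O4-H4 measuring 1.00 Å at the reactant end of the path and C8-N5 at 1.45 Å at the path's reactant end. The new carbon-oxygen bond appears as O4-C8 at 1.91 Å at the transition state, and the guess of 1.70 Å for O4-C8 came out 0.21 Å too short. The same structure carries O4-C8 with a bond order of 0.36. For comparison there is O4-C8 at 1.36 Å at the path's end. On the side of the pyridine nitrogen the computation yields C8-N5 at 1.55 Å in the transition structure and C8-N5 with a bond order of 0.80. The acetate oxygen meets the proton with an H4-O6 separation of 1.27 Å at the transition state and H4-O6 with a bond order of 0.36. Beside these stands H4-O6 at 0.98 Å at the product end. At the alcohol oxygen the computed structure shows O4-H4 with a bond order of 0.48 at the saddle. Its length there is given by O4-H4 at 1.15 Å at the saddle point, and the guess of 1.22 Å for O4-H4 lay 0.07 Å too long. Zero-point energy is left out of the electronic energies, while a hydrogen moves in this step. At the end of this path the pyridine has left the carbon; a shallow tetrahedral adduct on the way is not ruled out at the reference level.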